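I write the step down: `C[C:8](C)=[N+:1]([O-])[O-].CC(C)[CH:5]=[O:4]>>CC(C)[C@H:5]([C:8](C)(C)[N+:1](=O)[O-])[O-:4]`.

C8-C5 has to form. That is the one bond I count as forming, and I count none as breaking. C8-N1 drops to a single bond. C5-O4 drops to a single bond. As drawn, from left to right, this step is an addition of a nitronate to an aldehyde, the carbon-carbon step of the Henry reaction. Partner A is `C[C:8](C)=[N+:1]([O-])[O-]`, which bears N1 and C8, and partner B is `CC(C)[CH:5]=[O:4]`, which bears O4 and C5.

Now I read the neighbours. C8 carries two methyl groups and N1. C5 carries one hydrogen, an isopropyl group and O4. Partner A has N1 with a formal plus charge and two oxygens with a formal minus charge each, so it carries one net negative charge. Partner B is neutral. In the product, N1 keeps its formal plus charge, one of its oxygens is double-bonded and the other keeps a formal minus charge. O4 now carries a formal minus charge too.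

That leaves me with open questions. How long is the new bond at the saddle point? How far has each changing bond moved there? Which partner gives electrons? What does it cost to bend each partner into shape? How high is the climb, and where does the step end? I take them in that order.

I start with the path itself. The path has a single stage. The optimised saddle point has C8-C5 measuring 1.91 Å at the transition state. For comparison, I look at the other end of the path, with C8-C5 measuring 1.67 Å at the product end of the path.

Now I need a measure of bond change. The bond orders are of Wiberg's kind, in the IAO basis and the charges are IAO charges, at B3LYP-D3(BJ)/ma-def2-SVP (with p functions on hydrogen). The forming bond shows a bond order of 0.54 for C8-C5 at the transition state. C8-C5 stands at 68% of its change in bond order. I turn to the two drawn double bonds, and the calculation has a bond order of 1.08 for C8-N1 and a bond order of 1.38 for C5-O4. I place the saddle point on the path: the transition state is late.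

Which way does the electron density go? Partner A has given up 0.52 e of charge at the transition state, and partner B has taken up 0.52 e of charge at the transition state. I check the frontier orbitals next. The gap from the HOMO of partner A to the LUMO of partner B at B3LYP-D3(BJ)/ma-def2-SVP (with p functions on hydrogen), 3.8 eV, is smaller than the gap from the HOMO of partner B to the LUMO of partner A at B3LYP-D3(BJ)/ma-def2-SVP (with p functions on hydrogen), 7.6 eV.

I am ready for energies. Unless something else is named, an energy here is a free energy (harmonic, 1 atm) at ωB97M-V/def2-TZVP on geometries from B3LYP-D3(BJ)/ma-def2-SVP (with p functions on hydrogen) in a conductor-like polarizable continuum model of dimethyl sulfoxide and a barrier is counted from the complex of the two partners; the geometries were optimised in that medium too. What does the bending cost? The electronic distortion energy of partner B at B3LYP-D3(BJ)/ma-def2-SVP (with p functions on hydrogen) in a conductor-like polarizable continuum model of dimethyl sulfoxide, 18.7 kcal/mol, is larger than that of partner A, 12.4 kcal/mol. I set that against the attraction between the bent partners. The 12.4 kcal/mol of electronic energy to distort partner A, the 18.7 kcal/mol of electronic energy to distort partner B and the electronic interaction energy of -26.8 kcal/mol between them add up to the barrier of 4.3 kcal/mol in electronic energy above the separated molecules at B3LYP-D3(BJ)/ma-def2-SVP (with p functions on hydrogen) in a conductor-like polarizable continuum model of dimethyl sulfoxide.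

How high is the climb from the complex? The calculation gives a 14.0 kcal/mol barrier at ωB97M-V/def2-TZVP//B3LYP-D3(BJ)/ma-def2-SVP (with p functions on hydrogen) in a conductor-like polarizable continuum model of dimethyl sulfoxide, in free energy (harmonic, 1 atm), above the complex of the two partners. Where does the step end? It closes with a 10.5 kcal/mol reaction energy at ωB97M-V/def2-TZVP//B3LYP-D3(BJ)/ma-def2-SVP (with p functions on hydrogen) in a conductor-like polarizable continuum model of dimethyl sulfoxide, in free energy (harmonic, 1 atm), between the minima at the two ends of the path.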